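On the reacting atoms of `COC(=O)[C:7](C#N)=[N+:8]=[N-:3].Cl[C:5]#[CH:2]>>COC(=O)[C@:7]1(C#N)[N:8]=[N:3][CH:2]=[C:5]1Cl` the groups can be read straight off the drawing. C7, the diazo carbon, carries a methyl ester group and a cyano group, and it has no hydrogen. N8 is the inner nitrogen, with the formal plus charge, and N3 is the end nitrogen, with the formal minus charge. On the other molecule, C5 carries a chlorine and C2 carries a hydrogen, and these two carbons are joined by a triple bond.

As drawn, from left to right, this step is a 1,3-dipolar cycloaddition of a diazo compound to an alkyne.

Two bonds form between the molecules. C7-C5 is a new bond, joining the diazo carbon to the alkyne carbon that carries chlorine. N3-C2 is the other new bond, joining the end nitrogen to the alkyne carbon that carries hydrogen. Within the diazo group, C7-N8 drops to a single bond. Within the alkyne, C5-C2 drops to a double bond. N8 and N3 are drawn with a double bond on both sides of the arrow. At the saddle point the reacting atoms form a ring of five atoms: C7, N8, N3, C2 and C5.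

The product has a new ring of five atoms, made up of three carbons and two nitrogens, and the formal charges of the diazo group are gone. C7 now bears the ester group, the cyano group, N8 and C5, and it is drawn as a stereocentre. C5 keeps its chlorine and C2 keeps its hydrogen, on the ring double bond.

Barriers from the separated molecules, in electronic energy, in the gas phase, on geometries optimised at B3LYP-D3(BJ)/def2-SVP. From M06-2X/def2-TZVP to ωB97M-V/def2-TZVP this step's barrier goes from 25.5 kcal/mol to 23.4 kcal/mol: by -2.1 kcal/mol. Among the 226 steps of its class computed alike the median move is -1.9 kcal/mol; between -2.4 kcal/mol and -1.4 kcal/mol lie eight of ten: this step lies inside that span. What to allow for on a next step of this class computed alike: 0.5 kcal/mol around the barrier at M06-2X/def2-TZVP with the class's median added, as in eight of ten or more of these steps. Held against this step: the sum, 23.6 kcal/mol, lies 0.2 kcal/mol from the barrier at ωB97M-V/def2-TZVP, 23.4 kcal/mol: inside the allowance.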